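Which bonds have to be made and which broken in `COC(=O)[C:5]#[N+:3][S-:2].CC(=O)O[C:4]1=[CH:8]CCC1>>COC(=O)[C:5]1=[N:3][S:2][C@:4]2(OC(C)=O)CCC[C@H:8]12`? Two new bonds have to be made, C5-C8 and S2-C4, and none breaks outright. What gives way, then? Two multiple bonds do: C5-N3 is drawn triple on the left and double on the right, and C8-C4 drops to a single bond.

Take the left-hand molecule, a nitrile sulfide. You see a chain of three atoms, C5, N3 and S2, with the methyl ester group on C5, a formal plus charge on N3 and a formal minus charge on S2. The two ends of that chain are C5 and S2, and those are the atoms that take up new bonds.

What about the right-hand molecule? It is a cyclopentene, a five-membered carbon ring whose double bond is C8-C4. C4 carries the acetate group through its oxygen, and C8 carries one hydrogen.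

Which end meets which? Read the product: C5 is joined to C8 and S2 is joined to C4, so the sulfur ends up on the carbon that bears the acetate. Now count around the new ring: C5, N3, S2, C4, C8 and back to C5. That makes five atoms, with sulfur and nitrogen as neighbours. This ring shares C4 and C8 with the carbon ring, so the product is two five-membered rings fused along C8-C4. The formal charges are gone from the drawing: N3 has a double bond to C5 and a single bond to S2, and S2 has two single bonds. The ester and the acetate stand unchanged, and C4 and C8 are both drawn as stereocentres.

No structure was relaxed in a solvent: each number there rests on single points at the gas-phase geometries and is set against the gas phase; energies are electronic, at B3LYP-D3(BJ)/def2-SVP, the barrier counted from the complex of the two partners; 0.5 kcal/mol or less counts as about the same. For this step the calculation gives a barrier of 10.5 kcal/mol in the gas phase. In acetonitrile the conductor-like model leaves the barrier unchanged to the tenth of a kcal/mol and SMD raises it by 0.6 kcal/mol: the first counts as about the same as in the gas phase. In toluene the conductor-like model leaves the barrier unchanged to the tenth of a kcal/mol and SMD raises it by 0.8 kcal/mol: the first counts as about the same as in the gas phase. Acetonitrile and toluene leave the barrier about where the other does, 0.0 kcal/mol apart, both in the conductor-like model. Charges are IAO charges. The labelled atoms are, as drawn, C5, N3 and S2 of the nitrile sulfide and C4 and C8 of the cyclopentene: C5-C8 and S2-C4 form at them, C5-N3 goes from a triple to a double bond, and C8-C4 drops to a single bond. Signs aside, the labelled atoms bear about as much charge at the transition state as at the reactant end of the path. In every 100 steps computed alike whose labelled atoms bear about as much charge, signs aside, at the transition state, acetonitrile in the conductor-like model lowers the barrier in 46, raises it in 18 and leaves it about the same in 36: this step belongs to the 36 with about the same barrier; in SMD acetonitrile raises this step's barrier.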